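On seeing `c1ccccc1NC(Nc1c2c([n:2]cc1)cc(-c1cnn(c1)C)cn2)=O.c1c(ccc(F)c1)[CH2:5][Br:4]>>c1c(cnn1C)-c1cc2[n+:2](ccc(NC(=O)Nc3ccccc3)c2nc1)[CH2:5]c1ccc(F)cc1.[Br-:4]`, the forecaster thought of the lone pair of N2 attacking C5 from the back. The change drawn is a substitution of halide by a pyridine-type ring nitrogen. The substrate has two fused six-membered rings, each with one ring nitrogen. N2 sits in the ring that bears the urea group, and the other ring bears the methylpyrazole group. In the fluorobenzyl bromide, C5 is a methylene carbon between Br4 and the fluorophenyl ring. The new bond is N2-C5, and C5-Br4 breaks. In the product N2 carries a formal positive charge, and Br4 stands as bromide.

The forecaster reasoned that two neutral molecules giving a cation and an anion would mean strong charge separation at the transition state. The benzylic carbon should let the neighbouring ring stabilise the electron-poor centre, and bromide should be a good leaving group. The forecaster reasoned that the urea nitrogen would donate density toward N2 and make it more nucleophilic. It thought the large substrate should stabilise the developing dipole, and dispersion between the stacked rings should pull the energy down. The forecaster judged that the second ring nitrogen should withdraw some density against all this. The para fluorine was thought to have little net effect. The forecaster concluded that the barrier should come out below that of a simple pyridine with a methyl halide. It expected a well-stretched C5-Br4 bond at the transition state. It pictured N2-C5 as long there too, since benzylic transition states should be rather loose.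

The structures and energies rest on a neural network potential, OrbMol v2. Barriers count from the isolated molecules, as gas-phase electronic energy, except where stated. For this step the computation gives a barrier that comes to 18.8 kcal/mol. The blind guess of 16.0 kcal/mol for the barrier proved 2.8 kcal/mol too low. The path was followed from one initial conformer.

Next come the two changing bonds, and GFN2-xTB gave the Wiberg bond orders and the charges. The breaking bond comes first. The reactant side has a C5-Br4 length of 1.97 Å in the path's first minimum. The saddle point has a bond order of 0.46 for C5-Br4 at the transition state and a C5-Br4 distance of 2.57 Å in the transition state. The forecast of 2.48 Å for C5-Br4 came out 0.09 Å too short.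

The forming bond remains. The product side has N2-C5 at 1.50 Å at the product end. The computed saddle point shows a bond order of 0.32 for N2-C5 at the transition state and an N2-C5 distance of 2.03 Å at the saddle. The guess of 2.05 Å for N2-C5 lay 0.02 Å too long. The potential imitates ωB97M-V/def2-TZVPD.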